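Looking at `Cl/[CH:8]=[CH:10]/[CH:11]=[CH:5]\[CH:4]=[C:7](\c1ccccc1)[CH3:3]>>Cl[CH2:8]/[CH:10]=[CH:11]\[CH:5]=[CH:4]/[C:7](c1ccccc1)=[CH2:3]`, which bonds change, and what should I allow for on the barrier of a step of this kind?

Let us take it slowly, from the bonds that must be made and broken: H3-C8 has to form, and H3-C3 has to break. The step drawn here, read from left to right, is a [1,7]-sigmatropic hydrogen shift.

The reactant is an open chain of seven carbon atoms, read from one end as C3, C7, C4, C5, C11, C10 and C8. C3 is a methyl group, and one of its three hydrogens is H3. C7 carries the phenyl ring and has no hydrogen of its own. C4, C5, C11 and C10 each carry one hydrogen. C8, at the other end of the chain, carries one hydrogen and the chlorine atom. Three double bonds are drawn along the chain, C7-C4, C5-C11 and C10-C8, and the bonds C3-C7, C4-C5 and C11-C10 are drawn single.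

H3 passes from one end of the chain to the other, from C3 to C8. The chlorine atom stays on C8, and the phenyl ring stays on C7. Along the chain, C3-C7, C4-C5 and C11-C10 each rise to a double bond, while C7-C4, C5-C11 and C10-C8 each drop to a single bond.

What is new in the product is at its two ends: C8 now bears two hydrogens, the former H3 among them, beside the chlorine atom, and C3 is now a methylene end, doubly bonded to C7.

Geometries from B3LYP-D3(BJ)/def2-SVP; on them electronic energies in the gas phase, barriers from the reactant at its lowest located minimum. -3.2 kcal/mol: by so much this step's barrier moves from B3LYP/def2-SVP, 27.5 kcal/mol, to B3LYP-D3(BJ)/def2-SVP, 24.3 kcal/mol. Its class, 151 steps computed alike, has a median of -2.3 kcal/mol for that change, with eight of ten from -5.0 kcal/mol to -0.9 kcal/mol: this step lies inside that span. In eight of ten or more of these steps the class's median, added to the barrier at B3LYP/def2-SVP, gave the barrier at B3LYP-D3(BJ)/def2-SVP to within 2.7 kcal/mol: on a next step of the class computed alike allow for that much. Held against this step: the sum, 25.2 kcal/mol, lies 0.9 kcal/mol from the barrier at B3LYP-D3(BJ)/def2-SVP, 24.3 kcal/mol: inside the allowance.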